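`C[C:6](=[O:10])[C:8](c1ccco1)=[C:2]=[O:1].C[C:3](C(F)(F)F)=[O:9]`

An acetyl group and a furan ring sit on C8, and a methyl group and a trifluoromethyl group sit on C3, in the reaction `C[C:6](=[O:10])[C:8](c1ccco1)=[C:2]=[O:1].C[C:3](C(F)(F)F)=[O:9]>>C[C:6]1=[C:8](c2ccco2)[C:2](=[O:1])[O:9][C@:3](C)(C(F)(F)F)[O:10]1`. The ketene `C[C:6](=[O:10])[C:8](c1ccco1)=[C:2]=[O:1]` places C8 between two carbons of different kinds. One is C6, the acetyl carbon, which carries the methyl group and is doubly bonded to O10. The other is C2, the ketene carbon, which is doubly bonded to both C8 and O1 and carries no further group. Read along the chain, O10, C6, C8 and C2 form a run of four atoms with a double bond at each end and a single bond between them. The ketone `C[C:3](C(F)(F)F)=[O:9]` contributes one double bond, between C3 and O9, and C3 bears no hydrogen.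

The two ends of the four-atom run, O10 and C2, are the atoms that gain new neighbours. In the product `C[C:6]1=[C:8](c2ccco2)[C:2](=[O:1])[O:9][C@:3](C)(C(F)(F)F)[O:10]1`, O10 is bonded to C3 and O9 is bonded to C2. Counting round the product's ring gives C6, C8, C2, O9, C3 and O10, a ring of six atoms with two oxygens attached to C3. Nothing breaks as drawn, and the remaining changes are changes of bond order. The product's ring holds one carbon-carbon double bond, now between C6 and C8, with the methyl group on C6 and the furan ring on C8. C2 is drawn as a carbonyl carbon, doubly bonded to O1 and singly bonded to O9. C3 is now a saturated carbon with four different substituents: two ring oxygens, a methyl group and a trifluoromethyl group. The product is drawn with one configuration at this carbon. The furan ring is drawn unchanged on both sides of the reaction.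

How high is the saddle point between these structures?

No structure was relaxed in a solvent: each number there rests on single points at the gas-phase geometries and is set against the gas phase; energies are electronic, at B3LYP-D3(BJ)/def2-SVP, the barrier counted from the complex of the two partners; 0.5 kcal/mol or less counts as about the same. For this step the calculation finds a barrier of 9.3 kcal/mol in the gas phase. In acetonitrile the conductor-like model lowers the barrier by 0.1 kcal/mol and SMD lowers it by 0.5 kcal/mol: both count as about the same as in the gas phase. In toluene the conductor-like model leaves the barrier unchanged to the tenth of a kcal/mol and SMD lowers it by 0.2 kcal/mol: both count as about the same as in the gas phase. Acetonitrile and toluene leave the barrier about where the other does, 0.1 kcal/mol apart, both in the conductor-like model. Charges are IAO charges. The labelled atoms are O1 and C2 of the ketene unit, C6, C8 and O10 of the acetyl end, and C3 and O9 of the ketone; at them O10-C3 forms, C2-O9 forms, C6-C8 rises to a double bond, and O10-C6, C8-C2 and C3-O9 each drop to a single bond. The labelled atoms bear about as much charge, whatever its sign, at the transition state as at the reactant end of the path. In every 100 steps computed alike whose labelled atoms bear about as much charge, signs aside, at the transition state, acetonitrile in the conductor-like model lowers the barrier in 47, raises it in 18 and leaves it about the same in 35: this step belongs to the 35 with about the same barrier; in SMD acetonitrile leaves this step's barrier about the same.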